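On the drawing `CC(=O)[CH:9]=[N+:4]=[N-:5].c1coc([C:6]#[N:7])n1>>CC(=O)[C@@H:9]1[N:4]=[N:5][N:7]=[C:6]1c1ncco1`, an acetyl group and one hydrogen sit on C9, the carbon of the diazo unit, and an oxazole ring sits on C6, the carbon of the cyano group.

As drawn, from left to right, this step is a 1,3-dipolar cycloaddition of a diazo compound to a nitrile.

The left side holds two separate molecules. One is a small ketone: a methyl group and C9 flank its carbonyl carbon, and C9 is double-bonded to N4, which is double-bonded to the terminal N5. N4 carries a formal plus charge and N5 a formal minus charge. The other is a nitrile: C6 is triple-bonded to N7 and singly bonded to the ring carbon lying between the oxygen and the nitrogen of the oxazole. The right side holds one molecule with a new ring of five atoms, running C9, N4, N5, N7, C6, with three nitrogens in a row. Two bonds form: C9-C6 and N5-N7. C9-N4 drops to a single bond. C6-N7 is drawn as a triple bond in the nitrile and as a double bond in the product. The product shows no formal charges on N4 and N5. In the product, C9 bears four different groups: the hydrogen, the acetyl group, N4 and C6, and the drawing gives it a defined configuration. C6 bears the oxazole ring.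

The comparison is of electronic energies in the gas phase; the two levels differ in how the energy is computed, not in the structures: the geometries are those of B3LYP-D3(BJ)/def2-SVP; each reaction energy is taken between the separate, relaxed molecules of the two sides. The reaction energy of this step is -3.0 kcal/mol at B3LYP/def2-SVP, -8.9 kcal/mol at B3LYP-D3(BJ)/def2-SVP: the reaction energy shifts by -5.9 kcal/mol. In this class, with 63 steps counted, the same change of level shifts the reaction energy by -6.5 kcal/mol in the median, by -8.5 kcal/mol to -5.0 kcal/mol in eight of ten; this step, one of those counted, lies inside that span. With a further step of this class in hand, take 6.5 kcal/mol off the value at B3LYP/def2-SVP, and the result estimates that step's reaction energy at B3LYP-D3(BJ)/def2-SVP, give or take 2.0 kcal/mol, that span's farthest reach from its median; such a margin covers the move from one level to the other and says nothing of the error left at the second. This step by the rule: -3.0 kcal/mol less 6.5 kcal/mol comes to -9.5 kcal/mol; at B3LYP-D3(BJ)/def2-SVP the calculation gives -8.9 kcal/mol; the two values lie 0.6 kcal/mol apart, inside the margin.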